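In `C[Se@@:3]([CH2:1][C:8](c1ncco1)=[CH2:4])=[O:6]>>C[Se:3][O:6][CH2:4][C:8](c1ncco1)=[CH2:1]`, the bond C4-O6 has to be made and the bond C1-Se3 has to be broken. As drawn, from left to right, this step is a [2,3]-sigmatropic rearrangement of an allylic sulfoxide or selenoxide (the Mislow-Evans type).

What does the reactant carry at these atoms? The selenium atom Se3 bears a methyl group, the oxygen O6 and the methylene carbon C1, and it is drawn with a defined configuration. O6 is drawn doubly bonded to Se3 and has no other partner. C1 is joined to C8, a carbon with no hydrogen on it. C8 carries an oxazole ring through the ring carbon that lies between the nitrogen and the oxygen of that ring. The oxazole is a ring of five atoms, and none of them bears a label. C4 is a terminal methylene, drawn doubly bonded to C8.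

Which other bonds change? Three bonds change their order. C8-C1 rises to a double bond. C4-C8 drops to a single bond. Se3-O6 drops to a single bond. No bond of the methyl group or of the oxazole ring stands among those that change.

What is new in the product? O6 now links Se3 to C4, and Se3 bears the methyl group and O6 alone, with its drawn configuration gone. C1 is now the terminal methylene on C8.

What shape do the reacting atoms take on the way? At the saddle point C1, Se3, O6, C4 and C8 form a ring of five atoms.

Geometries from B3LYP-D3(BJ)/def2-SVP; on them electronic energies in the gas phase, barriers from the reactant at its lowest located minimum. At B3LYP/def2-SVP this step's barrier is 10.2 kcal/mol, at B3LYP-D3(BJ)/def2-SVP 9.2 kcal/mol: a move by -1.0 kcal/mol. The class's own record, 63 steps computed alike: a median move of -0.8 kcal/mol, eight of ten from -1.4 kcal/mol to 0.0 kcal/mol: this step lies inside that span. In eight of ten or more of these steps the class's median, added to the barrier at B3LYP/def2-SVP, gave the barrier at B3LYP-D3(BJ)/def2-SVP to within 0.8 kcal/mol: on a next step of the class computed alike allow for that much. This step's own sum, 9.4 kcal/mol, misses its barrier at B3LYP-D3(BJ)/def2-SVP by 0.2 kcal/mol: within the allowance; taken as it is, the barrier at B3LYP/def2-SVP misses that at B3LYP-D3(BJ)/def2-SVP by 1.0 kcal/mol; this step is one of the 63 steps counted.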